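Which bonds are made and which are lost in the step `O=[C:3]([CH:9]=[N+:2]=[N-:7])[CH2:8]COC(F)(F)F>>[N:7]#[N:2].O=[C:3]=[CH:9][CH2:8]COC(F)(F)F`, and where does this step stand in its class? The reactant `[N-:7]=[N+:2]=[CH:9][C:3](=O)[CH2:8]COC(F)(F)F` is a diazo ketone. C9 bears one hydrogen and the diazo group, with N2 as the formally positive nitrogen bonded to C9 and N7 as the formally negative terminal nitrogen. C3 is the carbonyl carbon next to C9, and its other neighbour is C8, a methylene group that leads through a second methylene to the oxygen of a trifluoromethyl ether. The step drawn here, read from left to right, is a Wolff rearrangement. The products are two molecules: dinitrogen, `[N:7]#[N:2]`, made of N7 and N2, and the ketene `O=[C:3]=[CH:9][CH2:8]COC(F)(F)F`. One bond is new, C8-C9, and two are gone, C8-C3 and C9-N2. C8 passes from C3 to C9 with its chain. C3-C9, drawn single in the reactant, rises to a double bond in the ketene. N2-N7, drawn double in the reactant, is the triple bond of dinitrogen. In the ketene C3 has two neighbours, the oxygen and C9, and C9 has C3, C8 and one hydrogen. Each reaction energy is taken between the separate, relaxed molecules of the two sides; the two levels differ in how the energy is computed, not in the structures: the geometries are those of B3LYP-D3(BJ)/def2-SVP; the energies are electronic, in the gas phase. From B3LYP/def2-SVP to B3LYP-D3(BJ)/def2-SVP this step's reaction energy goes from -25.0 kcal/mol to -22.1 kcal/mol: a shift of +2.9 kcal/mol. Within the class, over 110 counted steps, the median shift is +3.0 kcal/mol and eight of ten fall between +2.1 kcal/mol and +3.8 kcal/mol; this step is among those counted and lies inside that span. With a further step of this class in hand, the class's rule gives that step's reaction energy at B3LYP-D3(BJ)/def2-SVP as the one at B3LYP/def2-SVP plus 3.0 kcal/mol, usually to within 0.9 kcal/mol, that span's farthest reach from its median; what the margin covers is the shift's spread among the counted steps, not the error of either level. This step by the rule: -25.0 kcal/mol plus 3.0 kcal/mol comes to -22.0 kcal/mol; the calculation at B3LYP-D3(BJ)/def2-SVP has -22.1 kcal/mol; the two values lie 0.1 kcal/mol apart, inside the margin.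

How often such an estimate holds was counted on some computed cases of the class; for further cases it may hold less often.

This step's reaction energy is better taken from ωB97M-V/def2-TZVP, which on the same geometries gives -33.5 kcal/mol.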